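The bonds to account for in `O=[C:11]1[C@H:3]2[C:10](c3ccccc3)=[CH:9][C@@H:1]([O:6]1)[CH:8]=[C:5]2C(F)(F)F>>O=[C:11]=[O:6].FC(F)(F)[c:5]1[cH:3][c:10](-c2ccccc2)[cH:9][cH:1][cH:8]1` are C3-C11 and C1-O6, and both break. As drawn, from left to right, this step is a retro-Diels-Alder loss of carbon dioxide from the bicyclic adduct of a 2-pyrone and an alkyne. The reactant is one bicyclic molecule with two bridgehead carbons, C3 and C1, each carrying one hydrogen. Three bridges link them. One bridge is the double bond C10-C9, with C10 as the end on C3, and C10 carries a phenyl group. Another is the double bond C5-C8, with C5 as the end on C3, and C5 carries the trifluoromethyl group. The remaining bridge is the lactone link: C11, a carbonyl carbon, is bonded to C3 and to the ring oxygen O6, and O6 is bonded to C1. Neither bridgehead bears a substituent other than hydrogen; the phenyl and trifluoromethyl groups stand one atom away, on the two neighbours of C3. The product side has two molecules. C11 leaves with its carbonyl oxygen and O6 as carbon dioxide, and O6-C11 rises to a double bond. C3, C10, C9, C1, C8 and C5 make up the benzene ring of the other product, where C3-C10, C3-C5, C9-C1 and C1-C8 gain double-bond character. The drawing joins no pair of atoms that stood apart in the reactant. With C3-C11 gone, C3 holds C10, C5 and its hydrogen; with C1-O6 gone, C1 holds C9, C8 and its hydrogen. On the new benzene ring, C3 stands between the carbon with the phenyl group and the carbon with the trifluoromethyl group, a meta arrangement. Electronic energies in the gas phase are used throughout; reaction energies are differences between the separate, relaxed molecules of the two sides; only the level of the energy changes: the geometries are those of B3LYP-D3(BJ)/def2-SVP. The reaction energy of this step is -46.6 kcal/mol at B3LYP-D3(BJ)/def2-SVP, -52.2 kcal/mol at B3LYP-D3(BJ)/def2-TZVP: a shift of -5.6 kcal/mol. Among the 367 steps counted for this class, shifts run from -6.1 kcal/mol to -4.8 kcal/mol in eight cases of ten, with a median of -5.2 kcal/mol; this step is among those counted and lies inside that span. With a further step of this class in hand, the estimate of the reaction energy at B3LYP-D3(BJ)/def2-TZVP is the value at B3LYP-D3(BJ)/def2-SVP less 5.2 kcal/mol, with a margin of 0.9 kcal/mol (how far the span above reaches from its median); what the margin covers is the shift's spread among the counted steps, not the error of either level. On this step: -46.6 kcal/mol less 5.2 kcal/mol gives -51.8 kcal/mol; the value computed at B3LYP-D3(BJ)/def2-TZVP is -52.2 kcal/mol, a gap of 0.4 kcal/mol, inside the margin. This step's reaction energy is better taken from ωB97M-V/def2-TZVP, which on the same geometries gives -43.6 kcal/mol.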